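`[H]/N=[C:9](N)/[N:8]=[C:1](/C)[CH:6](C)[CH3:4]`

Six atoms make up the ring in which the bonds change at the saddle point: H4, C4, C6, C1, N8 and C9. The starting molecule is `[H]/N=[C:9](N)/[N:8]=[C:1](/C)[CH:6](C)[CH3:4]`. In it C9 carries an imino and an amino group and is tied through N8 to C1, which bears a methyl group and the branched carbon C6. C4 is one of the methyl carbons on C6, and H4 is one of its hydrogens.

What has to happen for this chain to fall into three molecules? H4 leaves C4 and the C9-H4 bond forms. C4-H4 breaks, C6-C1 breaks and C9-N8 breaks. C6-C4 rises to a double bond, which leaves `C[CH:6]=[CH2:4]`. C1-N8 gains a further bond and gives the nitrile `C[C:1]#[N:8]`. C9, now holding the former H4, ends up in `[H]/N=[CH:9]\N`. One bond forms and three break, all in the same step.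

How high is the saddle point of such a step, and by what convention is it counted? For everything below, the level is B3LYP-D3(BJ)/def2-SVP in the gas phase and the energies are given in electronic energy, unless something else is named; a barrier is counted from the minimum at the reactant end of the path. The optimised structures of the path yield a barrier in electronic energy above the minimum at the reactant end of the path at B3LYP-D3(BJ)/def2-SVP in the gas phase that comes to 90.1 kcal/mol. Between the ends of that path lies a 27.6 kcal/mol reaction energy in electronic energy between the minima at the two ends of the path at B3LYP-D3(BJ)/def2-SVP in the gas phase.

What does the neighbouring level give, the one whose name differs only in the missing dispersion term? Its single points have a barrier in electronic energy above the minimum at the reactant end of the path at B3LYP/def2-SVP//B3LYP-D3(BJ)/def2-SVP in the gas phase that comes to 90.1 kcal/mol. As a shift, set against B3LYP-D3(BJ)/def2-SVP, B3LYP/def2-SVP//B3LYP-D3(BJ)/def2-SVP moves the barrier, counted from the minimum at the reactant end of the path, by 0.0 kcal/mol, which counts as about the same, both in electronic energy in the gas phase. For the fragmentation as a whole this level has a 23.0 kcal/mol reaction energy in electronic energy between the minima at the two ends of the path at B3LYP/def2-SVP//B3LYP-D3(BJ)/def2-SVP in the gas phase.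

What comes out with a different name on both sides of the slash? The next calculation finds a barrier in electronic energy above the minimum at the reactant end of the path at M06-2X/def2-TZVP//B3LYP-D3(BJ)/def2-SVP in the gas phase that comes to 95.0 kcal/mol. Here set against B3LYP-D3(BJ)/def2-SVP, M06-2X/def2-TZVP//B3LYP-D3(BJ)/def2-SVP raises the barrier, counted from the minimum at the reactant end of the path, by 5.0 kcal/mol, both in electronic energy in the gas phase. The two ends of the path are separated by a 24.7 kcal/mol reaction energy in electronic energy between the minima at the two ends of the path at M06-2X/def2-TZVP//B3LYP-D3(BJ)/def2-SVP in the gas phase.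

And the remaining level, which shares its basis set with the one just used? For the three products against the reactant it has a 25.5 kcal/mol reaction energy in electronic energy between the minima at the two ends of the path at ωB97M-V/def2-TZVP//B3LYP-D3(BJ)/def2-SVP in the gas phase. For the saddle point it has a barrier in electronic energy above the minimum at the reactant end of the path at ωB97M-V/def2-TZVP//B3LYP-D3(BJ)/def2-SVP in the gas phase that comes to 96.7 kcal/mol. Finally, set against B3LYP-D3(BJ)/def2-SVP, ωB97M-V/def2-TZVP//B3LYP-D3(BJ)/def2-SVP raises the barrier, counted from the minimum at the reactant end of the path, by 6.6 kcal/mol, both in electronic energy in the gas phase.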